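`C/[C:6](N)=[C:3](\[C:7](N)=C/N)[NH2:9]`

On the three labelled carbons of this open chain, nitrogen sits everywhere: C6 holds an amino group and a methyl group, C3 holds the amino nitrogen N9, and C7 holds another amino group. The reaction as drawn is `C/[C:6](N)=[C:3](\[C:7](N)=C/N)[NH2:9]>>C[C:6](N)([C-:3]=[NH2+:9])/[C:7](N)=C\N`. The steps of one class all share one pattern of changing bonds between the same elements; in this step a carbon-carbon bond forms, a carbon-carbon bond breaks, a carbon-nitrogen single bond becomes a double bond and a carbon-carbon double bond becomes a single bond; the members are steps that start from one molecule, taken from a public data set and computed anew. For the class it counts which bonds change and which of them share an atom, nothing else in the molecule; no member has more than 10 non-hydrogen atoms. The reactant is an open-chain diene. Its double bond between C6 and C3 is joined through the C3-C7 single bond to a second double bond, which runs from C7 to an unlabelled carbon with one hydrogen and an amino group of its own. C3 is bonded to all three other labelled atoms: C6, C7 and N9. C6 and C7 are not bonded to each other as drawn. In the step, C7-C6 forms and C3-C7 is lost. At the saddle point, C3, C6 and C7 form a ring of three atoms, with N9 outside it. C3-C6 drops to a single bond, and C3-N9 rises to a double bond. In the product, C6 bears the methyl group, its amino group, C3 and C7, with no double bond left on it. C3 has two neighbours, C6 and N9, and is drawn with a formal negative charge, while N9 is drawn with a formal positive charge. Both barriers count from the minimum at the reactant end of the path, at B3LYP-D3(BJ)/def2-SVP, with geometries and harmonic frequencies of that level, as an ideal gas at 298.15 K and 1 atm; in this class one molecule passes through the saddle point. To reach a free energy of activation the electronic barrier is corrected for zero-point energy, for thermal enthalpy and, through minus the temperature times its change, for entropy. +0.1 kcal/mol: that is the correction of this step, whose barrier is 55.0 kcal/mol in electronic energy and 55.1 kcal/mol in free energy. Among 110 steps of this class the correction runs from -2.5 kcal/mol to -0.8 kcal/mol in four cases of five, with -1.6 kcal/mol as its median; the step told here lies over that range. On a further step of the class take 1.6 kcal/mol off the electronic barrier and keep a margin of 0.9 kcal/mol: that held in at least four of five counted steps. Checked on this step itself: 53.4 kcal/mol from the rule, 55.1 kcal/mol from the calculation, a distance of 1.7 kcal/mol, outside the margin.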